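In `COC[N:9]=[N+:3]=[N-:2].C=CC(=O)[CH:7]=[CH2:5]>>C=CC(=O)[C@@H:7]1[N:2]=[N:3][N:9](COC)[CH2:5]1`, N9-C5 and N2-C7 are the bonds that have to be made. C5-C7 drops to a single bond, and N9-N3 drops to a single bond. No bond is drawn as breaking outright: the two molecules join, and every atom of both stands in the product. What has to be known about the atoms involved? N9 carries the methoxymethyl group, N2 is the end of the nitrogen chain, and N3 stands between them. C5 is the methylene end of the reacting double bond. C7 carries the carbonyl group, and the second carbon-carbon double bond, on the other side of that carbonyl, stays as drawn.

As drawn, from left to right, this step is a 1,3-dipolar cycloaddition of an azide to an alkene.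

What does any barrier for this step rest on? It rests on structures: the saddle point and the minima on both sides were optimised at B3LYP-D3(BJ)/def2-SVP in the gas phase. At that saddle point the reacting atoms form a ring of five atoms. The arrangement there is s-cis: the oxygen of the non-reacting carbonyl group on C7 stands on the same side of its bond to C7 as the double bond C5-C7. Every other level is a single point on that set of structures.

So the questions are open. How high is the barrier at the level of the optimisation? What do the two single points give for it? And how far from the first number does each of the others lie?

Energies are given in electronic energy at B3LYP-D3(BJ)/def2-SVP in the gas phase and a barrier is counted from the separated molecules, unless something else is named. The starting figure for this step is a 5.9 kcal/mol barrier in electronic energy above the separated molecules at B3LYP-D3(BJ)/def2-SVP in the gas phase. What does the first single point give? The calculation arrives at a 14.6 kcal/mol barrier in electronic energy above the separated molecules at M06-2X/def2-TZVP//B3LYP-D3(BJ)/def2-SVP in the gas phase. And the second? Here the answer is a 9.5 kcal/mol barrier in electronic energy above the separated molecules at ωB97X-D/def2-SVP//B3LYP-D3(BJ)/def2-SVP in the gas phase.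

What of the energy between the two sides of the reaction? The optimisation level has a reaction energy of -29.8 kcal/mol in electronic energy between the separate, relaxed molecules of the two sides at B3LYP-D3(BJ)/def2-SVP in the gas phase. The first single point brings a reaction energy of -29.1 kcal/mol in electronic energy between the separate, relaxed molecules of the two sides at M06-2X/def2-TZVP//B3LYP-D3(BJ)/def2-SVP in the gas phase. The second brings a reaction energy of -36.6 kcal/mol in electronic energy between the separate, relaxed molecules of the two sides at ωB97X-D/def2-SVP//B3LYP-D3(BJ)/def2-SVP in the gas phase.

How far apart are the barriers, then? For the first single point, in electronic energy in the gas phase, the change from B3LYP-D3(BJ)/def2-SVP to M06-2X/def2-TZVP//B3LYP-D3(BJ)/def2-SVP raises the barrier, counted from the separated molecules, by 8.7 kcal/mol. For the second, in electronic energy in the gas phase, the change from B3LYP-D3(BJ)/def2-SVP to ωB97X-D/def2-SVP//B3LYP-D3(BJ)/def2-SVP raises the barrier, counted from the separated molecules, by 3.6 kcal/mol.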